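Let us start at the board with what the drawings give us. On one side we have `C[N-:9][N+:8]#[C:5]C(F)(F)F`. N9 carries a methyl group and a formal negative charge, N8 carries the formal positive charge, and C5 at the far end of this three-atom chain carries the trifluoromethyl group. On the other side stands the alkene `CCC/[CH:6]=[CH:3]/C`, a trans double bond with a methyl group on C3 and a propyl group on C6. Each alkene carbon holds one alkyl group and one hydrogen.

C5 and N9 must each find an alkene carbon, and there are two ways to pair them. On path 2, C5-C6 and N9-C3 form, and C6-C3 drops to a single bond, which gives `CCC[C@H:6]1[C:5](C(F)(F)F)=[N:8][N:9](C)[C@@H:3]1C`. On path 1, C5-C3 and N9-C6 form, and C3-C6 drops to a single bond, which gives `CCC[C@H:6]1[C@H:3](C)[C:5](C(F)(F)F)=[N:8][N:9]1C`. Each product has a ring of five atoms with a double bond between C5 and N8. On path 2 the propyl-bearing carbon is bonded to C5, and on path 1 the methyl-bearing carbon is.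

What would one foresee from these drawings alone? The forecaster reasoned that the two alkene carbons would offer almost the same electron density. It thought that group size would then settle the matter. The forecaster judged that the trifluoromethyl group would make C5 the larger end of the chain and that the propyl group would make C6 the larger end of the alkene. Path 2 would stack the two larger groups on one forming bond, while path 1 would match large with small. The forecaster expected that path 1 would have the lower barrier.

We write down the setting, unless another is named: electronic energy, ωB97M-V/def2-TZVP//B3LYP-D3(BJ)/def2-SVP, the gas phase, with a barrier measured from the separated molecules. The blind forecast that path 1 would have the lower barrier does not hold: the barrier in electronic energy above the separated molecules at ωB97M-V/def2-TZVP//B3LYP-D3(BJ)/def2-SVP in the gas phase on path 2, 6.7 kcal/mol, and that on path 1, 7.0 kcal/mol, are about the same.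

Now we go to the two saddle points, with one word on terms: by bond order is meant the Wiberg bond order in the IAO basis, by charge the IAO charge, at B3LYP-D3(BJ)/def2-SVP. The optimised structure on path 2 has 2.23 Å for C5-C6 and 2.63 Å for N9-C3 at the transition state of path 2. Path 1 shows 2.25 Å for C5-C3 and 2.61 Å for N9-C6 at the transition state of path 1. Where along the road do these two structures stand? The transition state is early in both paths.

Next come the charges, beginning with the two ends of the chain: the two paths are about the same in the charge on C5 and the charge on N9, all at the transition state. Now the alkene carbons, taking on each path the one that bonds to C5 and then the one that bonds to N9. Path 2 has C6 with a charge of -0.14 e at the transition state of path 2 and C3 with a charge of -0.09 e. Path 1 has C3 with a charge of -0.13 e at the transition state of path 1 and C6 with a charge of -0.10 e.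

What about the two products? The reaction energy in electronic energy between the separate, relaxed molecules of the two sides at ωB97M-V/def2-TZVP//B3LYP-D3(BJ)/def2-SVP in the gas phase on path 2, -75.3 kcal/mol, and that on path 1, -75.3 kcal/mol, are about the same.

How far apart do the two barriers stand? The barrier in electronic energy above the separated molecules at ωB97M-V/def2-TZVP//B3LYP-D3(BJ)/def2-SVP in the gas phase of path 1 and that of path 2 lie 0.3 kcal/mol apart, which counts as about the same. Where does that leave our fork on the board? Path 2 and path 1 lie too close to name a winner. There is one more pair of barriers to write beside these: the barrier in electronic energy above the separated molecules at B3LYP-D3(BJ)/def2-SVP in the gas phase on path 2, 1.8 kcal/mol, and that on path 1, 2.0 kcal/mol, are about the same.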